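Notes to self on a pair of fragmentations. Read the drawn structures before anything else. The hydrogen member is `C/[C:4]([C:1]#N)=[CH:7]/[OH:2]`, the amino member is `C/[C:4]([C:1]#N)=[CH:7]/[O:2]N`. In both, C4 carries a methyl group and the cyano carbon C1, and it is double-bonded to C7. C7 carries a hydrogen and the oxygen O2. The one thing that varies is the group on O2, a hydrogen in one case and an amino group in the other. O2 is itself a reacting atom, so the change sits directly on an atom that gives up one bond and takes on another.

Bond bookkeeping from the drawings, written out for the hydrogen member as `C/[C:4]([C:1]#N)=[CH:7]/[OH:2]>>C[C:4]#[CH:7].N#[C:1][OH:2]`. O2-C1 forms. C4-C1 breaks. C7-O2 breaks. The products are propyne, `[CH:7]#[C:4]C`, and a fragment that keeps the cyano group on O2, `N#[C:1][OH:2]` or `N#[C:1][O:2]N`. The reacting atoms C4, C1, O2 and C7 make a ring of four at the transition state.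

What would one expect from the structures alone? The forecaster reasoned that a nitrogen lone pair next to the oxygen lone pairs should push the latter up in energy. It reasoned that the oxygen would then attack the cyano carbon with greater readiness. The forecaster argued that the nitrogen would also help the oxygen carry partial positive character while bonded to two carbons at once. It thought the oxygen's grip on the vinylic carbon should be weakened in the amino reactant. The forecaster judged that the plain hydroxyl would offer none of this, and it expected nothing on the product side to offset the advantage.

Conventions before any energy: unless something else is named, an energy here is an electronic energy at B3LYP-D3/TZVP in the gas phase, and a barrier is counted from the reactant as the data set optimised it on its own. The energies are the RGD1 data set's own, at B3LYP-D3/TZVP; the set assigned each saddle point to its reaction with a trained classifier and reports no path followed from any of them at a DFT level; bond orders and charges are ours, at B3LYP-D3(BJ)/def2-SVP on the data set's geometries.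

On the two barriers: the blind forecast that the amino member would have the lower barrier holds: the barrier in electronic energy at B3LYP-D3/TZVP in the gas phase (above the reactant as the data set optimised it on its own) for the amino member, 91.0 kcal/mol, is lower than that for the hydrogen member, 93.7 kcal/mol. For the difference itself, the calculation gives that the barrier in electronic energy at B3LYP-D3/TZVP in the gas phase (above the reactant as the data set optimised it on its own) of the amino member lies 2.7 kcal/mol below that of the hydrogen member. On the size of the gap: the blind forecast of 3.0 kcal/mol for the gap by which the amino member would lie below the other, both barriers taken in electronic energy at B3LYP-D3/TZVP in the gas phase (above the reactant as the data set optimised it on its own), came out 0.3 kcal/mol too large, which counts as a hit.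

Now the two saddle points, one bond after another. A word on the measure: the bond orders are of Wiberg's kind, in the IAO basis, at B3LYP-D3(BJ)/def2-SVP on the data set's geometries. The varied group sits on O2, and the bonds to ask about are the two that involve O2. For the hydrogen case, C7-O2 and O2-C1 are about equally far along at the transition state of the hydrogen member. Against the carbon-carbon bond, at the transition state of the hydrogen member, C4-C1 is less advanced than O2-C1, and at the transition state of the hydrogen member, C7-O2 is further along than C4-C1. Turning to the amino case, O2-C1 is further along than C4-C1 at the transition state of the amino member, and at the transition state of the amino member, C7-O2 is further along than C4-C1. Side by side, the two members are about the same in the mean share of their change in bond order that the three forming and breaking bonds have made, the share of its change in bond order that O2-C1 has made, the share of its change in bond order that C4-C1 has made, the share of its change in bond order that C7-O2 has made and the synchronicity, all at the transition state. On position, the transition state is central in both members.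

Finally the energy difference between the two sides of each step: the reaction energy in electronic energy at B3LYP-D3/TZVP in the gas phase (between the molecules of the two sides, each as the data set optimised it on its own) for the hydrogen member, 48.4 kcal/mol, is lower than that for the amino member, 49.8 kcal/mol.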